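Student: How far along its path does the saddle point of this step lie, and does it stand with the other steps of its class?

Tutor: Let us begin with what the drawing puts on and next to the reacting atoms, and here is the whole reaction: `O=[c:2]1[o:3][c:4](-c2ccc(C3CCC3)cc2)[n:8][s:5]1>>O=[C:2]=[O:3].c1cc([C:4]#[N+:8][S-:5])ccc1C1CCC1`. Take the reactant on its own, `O=[c:2]1[o:3][c:4](-c2ccc(C3CCC3)cc2)[n:8][s:5]1`. It holds a five-membered ring made of two carbons, one oxygen, one nitrogen and one sulfur. C2 carries a carbonyl oxygen outside the ring, and its two ring neighbours are O3 and S5. C4 carries the aryl group, a benzene ring with a cyclobutyl group para to C4, and its two ring neighbours are O3 and N8. N8 and S5 are joined to each other, and neither bears a substituent. O3 bears none either. So the one carbon substituent in the ring stands on C4, and the one oxygen outside the ring stands on C2.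

Now look at the other side of the arrow, which shows `O=[C:2]=[O:3]` and `c1cc([C:4]#[N+:8][S-:5])ccc1C1CCC1`. As drawn, from left to right, this step is a loss of carbon dioxide from a 1,3,4-oxathiazol-2-one to a nitrile sulfide.

Let us go round the ring and count what has to change. Two bonds break, C4-O3 and S5-C2. The ring is cut in two places, so its five atoms part into two fragments. One fragment is C2 and O3 with the carbonyl oxygen, and it leaves as carbon dioxide, with C2 as the central carbon between its two oxygens. In that molecule C2-O3 rises to a double bond. The other fragment is the chain of C4, N8 and S5, still carrying the aryl group on C4. Written with localised bonds, the ring has a double bond at C4-N8, and the product has a triple bond there. The connection between N8 and S5 stays, and the product is drawn with a formal positive charge on N8 and a formal negative charge on S5. The reactant is drawn with no formal charges. The cyclobutyl group and the benzene ring pass through the step as drawn, untouched. The path of the calculation runs between these two drawn ends, the reactant on one side and the two products on the other.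

How far a bond has come means the share that it has made of its change in Wiberg bond order between the path's two ends; energies are electronic, at B3LYP-D3(BJ)/def2-SVP, in the gas phase, counted from the minimum at the reactant end of the path. This step's barrier is 33.5 kcal/mol and its reaction energy +8.4 kcal/mol. The saddle point in numbers: C4-O3 2.05 Å (bond order 0.27) and S5-C2 2.19 Å (bond order 0.53). There the two breaking bonds have come 62% of their way on the mean; in its class, 44 steps computed alike, the median is 62% and eight of ten lie between 61% and 63%: this step lies at that median. Up to a reaction energy of +8.6 kcal/mol, their median, these steps make up the less uphill half, with saddle points at a median of 62%; the other half at 62%: within a point of each other: in this class the two halves do not part; this step is of the less uphill half. Over 87 classes computed alike the classes' saddle points lie at a median of 27% in the most downhill third of the classes, by their median reaction energies (-107.9 kcal/mol to -31.5 kcal/mol), of 39% in the middle third and of 51% in the third at the uphill end (-9.5 kcal/mol to +39.7 kcal/mol); this step's class, at +8.6 kcal/mol, stands in the last third; for related steps textbooks know this direction, the more downhill the earlier the saddle point, as the Hammond postulate. Of every 100 steps of this step's class 100 have the bond in C4-O3's place further along at the saddle point, 0 the one in S5-C2's place, and in 0 the two are level or no call can be made; in this step C4-O3 is the further along. A next step of this step's class has one point to allow for around the class's median: eight of ten or more of its steps keep within that. On the same geometries the more reliable ωB97M-V/def2-TZVP gives this step a barrier of 41.0 kcal/mol. ωB97M-V/def2-TZVP also gives this step a reaction energy of +17.1 kcal/mol, though it may overshoot there. At ωB97M-V/def2-TZVP the median reaction energy for this step's class would be about +18 kcal/mol in place of +8.6 kcal/mol.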